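Start with the groups you can read off this drawing, `CCC[C:9]1=[C:6](C)[CH2:2][O:8][C:5](=O)[CH2:3]1>>CCC[C:9]([C:6](C)=[CH2:2])=[CH2:3].O=[C:5]=[O:8]`: a propyl group on C9, a methyl group on C6, a carbonyl oxygen on C5, and only hydrogens beyond the ring bonds on the methylene carbons C2 and C3. The step drawn here, read from left to right, is a retro-hetero-Diels-Alder loss of carbon dioxide from a 3,6-dihydro-2-pyranone to a diene.

What is the molecule on the left? It is a cyclic ester, a six-membered ring of five carbons and one oxygen, with one carbon-carbon double bond in the ring. And on the right? Two molecules stand there: an open-chain diene and carbon dioxide. C5 is the carbon of that carbon dioxide, and O8 is one of its two oxygens; the carbonyl oxygen of the ester is the other.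

Which bonds are gone? C3-C5 breaks, parting the methylene carbon C3 from the carbonyl carbon. C2-O8 breaks, parting the methylene carbon C2 from the ring oxygen. Which bonds are new? You will find no pair of atoms newly joined on the right, so look at the bond orders as drawn. O8-C5 rises to a double bond. C3-C9 rises to a double bond, and C3 is now a methylene end of the diene. C6-C2 rises to a double bond, and C2 is the other methylene end. C9-C6, the double bond of the ring, drops to a single bond.

A single level serves throughout, B3LYP-D3(BJ)/def2-SVP in the gas phase, for geometries and harmonic frequencies too; the two reaction energies told here are taken between the separate, relaxed molecules of the two sides, as the product side's energy less the reactant side's; throughout this class one molecule becomes two; 298.15 K, every species an ideal gas at 1 atm. This step has an electronic reaction energy of 4.5 kcal/mol; in free energy it stands at -9.4 kcal/mol: a correction of -13.9 kcal/mol. -11.5 kcal/mol is the entropy term by itself: splitting one molecule into two trades vibration for translation and rotation; beside the entropy term stands -2.4 kcal/mol of zero-point energy and thermal enthalpy. Over 8,144 computed steps of every class in which one molecule becomes two (up to 24 non-hydrogen atoms), the middle one of the corrections is -15.1 kcal/mol; four in five stay between -17.1 kcal/mol and -13.3 kcal/mol; for a step whose class is not counted, that gives: electronic reaction energy less 15.1 kcal/mol, margin 2.0 kcal/mol. The margin is too narrow for some kinds of splitting, though, which take off about 18 kcal/mol. Within the class, over 492 counted steps, the correction has its median at -14.5 kcal/mol; -15.2 kcal/mol to -13.7 kcal/mol holds four of five; this step lies inside that range. The finer rule puts the reaction energy in free energy of a further step of the class at its electronic reaction energy less 14.5 kcal/mol, margin 0.8 kcal/mol, as far as that range reaches from the median; what the margin covers is the correction's spread, not the error of a reaction energy. For this step the count of molecules alone leads to -10.6 kcal/mol, the calculation to -9.4 kcal/mol: a gap of 1.2 kcal/mol, inside the count's margin of 2.0 kcal/mol. By the class's median, 4.5 kcal/mol less 14.5 kcal/mol, the estimate for this step is -10.0 kcal/mol: a gap of 0.6 kcal/mol to the computed -9.4 kcal/mol, inside the class's margin of 0.8 kcal/mol; the nearer estimate is the class's.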